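Start with the groups at the reacting atoms, as drawn in `N#[C:1][CH2:5]/[N:8]=[N:2]/N>>N#[C:1][N:2](N)[N:8]=[CH2:5]`: a cyano group sits on the methylene carbon C5 through its carbon C1, and an amino group sits on N2, the outer atom of the nitrogen-nitrogen double bond. This step is classed by the bonds that change in it: a carbon-nitrogen bond forms, a carbon-carbon bond breaks, a carbon-nitrogen single bond becomes a double bond and a nitrogen-nitrogen double bond becomes a single bond; the other members are steps that start from one molecule, taken from a public data set and computed anew, that share this pattern. The sorting looks at the changing bonds and at which of them share an atom, at nothing beyond in the molecule; the members hold up to 10 non-hydrogen atoms. What is the starting molecule? It is an open chain of six non-hydrogen atoms, and you can read it from one end to the other: the cyano nitrogen, C1, C5, N8, N2 and the amino nitrogen. What else sits on the chain? C5 carries two hydrogens, and N8 carries no group of its own: it is the link between C5 and N2. Which bonds change, and between which atoms? N2-C1 forms and C5-C1 breaks, while C5-N8 rises to a double bond and N2-N8 drops to a single bond. Which atoms make up the ring at the saddle point? C1, C5, N8 and N2 are the reacting atoms there, a ring of four atoms. What do you have in the product? N2 now bears the cyano group, the amino group and N8, and C5 is a methylene end on a double bond to N8. The two barriers are taken from the minimum at the reactant end of the path; one level serves throughout, B3LYP-D3(BJ)/def2-SVP in the gas phase, for geometries and harmonic frequencies too; in this class one molecule passes through the saddle point. The energy that vibrations keep at absolute zero, the zero-point energy, differs between starting point and saddle point: that difference is added to the electronic barrier. With zero-point energy the barrier of this step reads 70.6 kcal/mol, in electronic energy 72.1 kcal/mol: they differ by the correction, -1.5 kcal/mol. Among 31 steps of this class the correction runs from -2.9 kcal/mol to -1.4 kcal/mol in four cases of five, with -2.1 kcal/mol as its median; the step told here lies inside that range. An estimate for a further step of the class: its electronic barrier with 2.1 kcal/mol taken off, give or take 0.8 kcal/mol; at least four counted steps in five bear that out. Here: 70.0 kcal/mol with the median correction, 70.6 kcal/mol by the calculation: 0.6 kcal/mol apart, inside the margin.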